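Take the two molecules as they are drawn, and begin with what sits on the reacting atoms. One molecule is `C=C/[CH:7]=[N+:4](/C)[O-:1]`. You can see that C7 carries a vinyl group and one hydrogen, and that it is double-bonded to N4. N4 carries a methyl group and a formal positive charge, and its neighbour O1 carries a formal negative charge. The other molecule is `N#C/[CH:8]=[CH:9]/C#N`. Here C8 and C9 are joined by a double bond, and each of them bears one cyano group and one hydrogen, with the two cyano groups trans across that bond.

Which bonds have to change? Put both sides of the reaction next to each other: `C=C/[CH:7]=[N+:4](/C)[O-:1].N#C/[CH:8]=[CH:9]/C#N>>C=C[C@@H:7]1[N:4](C)[O:1][C@@H:9](C#N)[C@@H:8]1C#N`. Two bonds form, C7-C8 and O1-C9, and they join C7, N4, O1, C9 and C8 into a ring of five atoms. In the drawn product, C7-N4 drops to a single bond and C8-C9 drops to a single bond.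

So where is the fork, if both paths make the same two bonds? Compare the product of path 2, `C=C[C@H:7]1[C@@H:8](C#N)[C@H:9](C#N)[O:1][N:4]1C`, with the product of path 1, `C=C[C@@H:7]1[C@@H:8](C#N)[C@H:9](C#N)[O:1][N:4]1C`. Read the two drawings atom by atom, and you will find that they differ only at C7. The two paths are named by that one stereocentre, and the ring atoms and their connections are identical.

What would a forecaster with only the structures in hand say about the two paths? The forecaster reasoned that the vinyl group on C7 and the cyano group on C8 would be the pair to watch. The forecaster reasoned that in path 2 these two groups would share a face of the new ring, and that in path 1 they would lie on opposite faces. It reasoned that C7-C8 would be the more developed of the two new bonds at the transition state. The forecaster thought that on path 2 the two groups would be forced into an eclipsed arrangement across that bond. The forecaster expected that path 1 would have the lower barrier. It guessed a figure for the gap as well.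

What follows is electronic energy at ωB97M-V/def2-TZVP on geometries from B3LYP-D3(BJ)/def2-SVP in the gas phase, with each barrier counted from the separated molecules, wherever nothing else is named. As for the two barriers, the blind forecast that path 1 would have the lower barrier holds: the barrier in electronic energy above the separated molecules at ωB97M-V/def2-TZVP//B3LYP-D3(BJ)/def2-SVP in the gas phase on path 2, 8.2 kcal/mol, is higher than that on path 1, 6.5 kcal/mol. The blind forecast of 1.5 kcal/mol for the gap by which path 1 would lie below the other, both barriers taken in electronic energy above the separated molecules at ωB97M-V/def2-TZVP//B3LYP-D3(BJ)/def2-SVP in the gas phase, came out 0.2 kcal/mol too small, which counts as a hit.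

Where does that leave the two paths? Path 1 is favoured over path 2, of the paths computed. Put as a single number, the barrier in electronic energy above the separated molecules at ωB97M-V/def2-TZVP//B3LYP-D3(BJ)/def2-SVP in the gas phase of path 1 lies 1.7 kcal/mol below that of path 2.

Now go to the transition states themselves. In each one the reacting atoms form a ring of five atoms. The bond orders are of Wiberg's kind, in the IAO basis and the charges are IAO charges, at B3LYP-D3(BJ)/def2-SVP. Where on the path do these structures stand? The transition state is central in both paths. How far has the new carbon-carbon bond come? The share of its change in bond order that C7-C8 has made at the transition state of path 2, 43%, is smaller than that at the transition state of path 1, 49%. And how do the two new bonds compare within path 1? At the transition state of path 1, O1-C9 and C7-C8 are about equally far along.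

Which features do the two saddle points share? The two paths are about the same in the share of its change in bond order that O1-C9 has made, the charge on C7, the charge on O1 and the charge on C8, all at the transition state. Now set the charges on C9 side by side: you have a charge of -0.06 e on C9 at the transition state of path 2 and a charge of -0.08 e on C9 at the transition state of path 1.

Then leave the transition states and go on to the rings you read off at the start. The reaction energy in electronic energy between the separate, relaxed molecules of the two sides at ωB97M-V/def2-TZVP//B3LYP-D3(BJ)/def2-SVP in the gas phase on path 1, -28.0 kcal/mol, is lower than that on path 2, -25.0 kcal/mol.

Weigh one last pair of barriers against the ones you have seen: the barrier in electronic energy above the separated molecules at B3LYP-D3(BJ)/def2-SVP in the gas phase on path 2, 5.8 kcal/mol, and that on path 1, 5.0 kcal/mol, are about the same.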